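`O=C[C@@H]1[NH:7]C[C@@H:4]1O`

N7-H4 and C4-H4 are the two bonds at issue in `O=C[C@@H]1[NH:7]C[C@@H:4]1O>>O=C[C@@H]1[NH2+:7]C[C-:4]1O`. Sorted by what happens to the bonds, this step stands with steps that start from one molecule, from two public data sets, recomputed at one level, in which likewise a hydrogen-nitrogen bond forms and a carbon-hydrogen bond breaks. Membership goes by the changing bonds and by which of them share an atom, not by what else the molecule bears; the largest member has 9 non-hydrogen atoms. The reactant is a single molecule with no formal charge, built on a four-membered ring of three carbons and one nitrogen. The ring nitrogen, N7, is a secondary amine nitrogen: it bears one hydrogen and is bonded to two ring carbons. One of these is a methylene carbon. The other is a ring carbon that bears one hydrogen and the formyl group. C4 is the remaining ring carbon and stands across the ring from N7, with no bond between the two atoms. Its ring neighbours are the methylene carbon and the formyl-bearing carbon, and it also carries a hydroxyl group and the hydrogen H4. The formyl-bearing carbon and C4 are both drawn as stereocentres in the reactant. In this step C4-H4 breaks and N7-H4 forms. In the product, N7 bears two hydrogens and a formal positive charge. C4 bears the hydroxyl group, no hydrogen, a formal negative charge and no stereo mark. The two barriers are taken from the minimum at the reactant end of the path; one level serves throughout, B3LYP-D3(BJ)/def2-SVP in the gas phase, for geometries and harmonic frequencies too; in this class one molecule passes through the saddle point. No vibration is ever at rest; what all of them keep at absolute zero is the zero-point energy, and its change enters the barrier. A correction of -3.3 kcal/mol leads from this step's barrier of 78.2 kcal/mol in electronic energy to 74.9 kcal/mol with zero-point energy. Four in five of 197 counted steps of the class show a correction from -4.3 kcal/mol to -3.2 kcal/mol, median -3.7 kcal/mol; this step's correction lies inside that range. An estimate for a further step of the class: its electronic barrier with 3.7 kcal/mol taken off, give or take 0.6 kcal/mol; at least four counted steps in five bear that out. Here: 74.5 kcal/mol with the median correction, 74.9 kcal/mol by the calculation: 0.4 kcal/mol apart, inside the margin.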